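I look at the bonds that have to change in this reaction: `C1COC([CH2:2]/[CH:3]=[CH:9]\[CH:8]=[CH:7]/[CH:5]=[CH2:6])O1>>C1COC(\[CH:2]=[CH:3]/[CH:9]=[CH:8]\[CH:7]=[CH:5]/[CH3:6])O1`. H2-C2 breaks and H2-C6 forms. I walk along the chain from C2 to C6. C2-C3 rises to a double bond, C3-C9 drops to a single bond, C9-C8 rises to a double bond, C8-C7 drops to a single bond, C7-C5 rises to a double bond, and C5-C6 drops to a single bond. The five-membered ring with its two oxygens stays as drawn. As drawn, from left to right, this step is a [1,7]-sigmatropic hydrogen shift.

Now the questions. How high is the barrier of this step? Is that one number or several? Which kind of energy am I quoting, and from which minimum do I count? I commit to one convention before I touch any energy: barriers are counted from the reactant at its lowest located minimum; unless something else is named they are given in electronic energy, in the gas phase, at ωB97M-V/def2-TZVP//B3LYP-D3(BJ)/def2-SVP. In that convention the step carries a 30.9 kcal/mol barrier in electronic energy above the reactant at its lowest located minimum at ωB97M-V/def2-TZVP//B3LYP-D3(BJ)/def2-SVP in the gas phase. That is my reference.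

Now I go from one kind of energy to the next and keep the zero fixed. Zero-point energy is the first correction, and with it I write a 28.1 kcal/mol barrier in electronic energy with zero-point energy above the reactant at its lowest located minimum at ωB97M-V/def2-TZVP//B3LYP-D3(BJ)/def2-SVP in the gas phase. Enthalpy is my next stop. The enthalpy of activation is the enthalpy of the transition state minus the enthalpy of the reactant. The calculation places this step at a 27.3 kcal/mol barrier in enthalpy above the reactant at its lowest located minimum at ωB97M-V/def2-TZVP//B3LYP-D3(BJ)/def2-SVP in the gas phase. I also want the shift on its own. Going from electronic energy to enthalpy at B3LYP-D3(BJ)/def2-SVP in the gas phase lowers the barrier, counted from the reactant at its lowest located minimum, by 3.6 kcal/mol. Then comes free energy, where I note a 29.6 kcal/mol barrier in free energy (harmonic, 1 atm) above the reactant at its lowest located minimum at ωB97M-V/def2-TZVP//B3LYP-D3(BJ)/def2-SVP in the gas phase. The low modes get their own treatment next, and I note a 29.2 kcal/mol barrier in free energy (low modes after Grimme, 1 atm) above the reactant at its lowest located minimum at ωB97M-V/def2-TZVP//B3LYP-D3(BJ)/def2-SVP in the gas phase. What about the standard state? I change it on the harmonic figure and find a 29.6 kcal/mol barrier in free energy (harmonic, 1 M) above the reactant at its lowest located minimum at ωB97M-V/def2-TZVP//B3LYP-D3(BJ)/def2-SVP in the gas phase. I change it on the treatment of the low modes as well and find a 29.2 kcal/mol barrier in free energy (low modes after Grimme, 1 M) above the reactant at its lowest located minimum at ωB97M-V/def2-TZVP//B3LYP-D3(BJ)/def2-SVP in the gas phase.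

Now the zero. Up to here I have kept to the one I fixed at the start. The path also begins at a minimum of its own, at its reactant end. What do I get if I count from there? Starting at that point, I write a 25.0 kcal/mol barrier in electronic energy above the minimum at the reactant end of the path at ωB97M-V/def2-TZVP//B3LYP-D3(BJ)/def2-SVP in the gas phase.

Where does the step lead? The product keeps the ring, and its chain now ends in a methyl group at C6. The step has a -0.6 kcal/mol reaction energy in electronic energy between the minima at the two ends of the path at ωB97M-V/def2-TZVP//B3LYP-D3(BJ)/def2-SVP in the gas phase. It also has a -1.2 kcal/mol reaction energy in electronic energy between the minima at the two ends of the path at B3LYP-D3(BJ)/def2-SVP in the gas phase.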